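Start at the reactant end of the path, where every bond is still as drawn. What has to be known prior to any claim? The structures, so here is the reaction as drawn: `Clc1ccc([C:3]#[N+:8][S-:7])cc1.O=C[CH:2]=[CH2:5]>>O=C[C@@H:2]1[C:3](c2ccc(Cl)cc2)=[N:8][S:7][CH2:5]1`.

As drawn, from left to right, this step is a 1,3-dipolar cycloaddition of a nitrile sulfide to an alkene.

The two partners are `[S-:7][N+:8]#[C:3]c1ccc(Cl)cc1` and `[CH2:5]=[CH:2]C=O`. In the first, a chain of three atoms does the work: C3 is joined to N8 by a triple bond as drawn, and N8 is joined to S7. The formal charges sit on this chain, plus on N8 and minus on S7. C3 also bears the chlorophenyl ring. In the second partner, C2 bears the formyl group and is double-bonded to C5, a methylene end.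

Now compare the two sides of the arrow. Two bonds form, C3-C2 and S7-C5. C2-C5 drops to a single bond. C3-N8 is drawn triple on the left and double on the right. The product is `O=C[C@H:2]1[CH2:5][S:7][N:8]=[C:3]1c1ccc(Cl)cc1`, and its ring has five atoms. That ring runs through C2, C3, N8, S7 and C5 and back to C2, with the formyl group on C2 and the chlorophenyl ring on C3.

A drawing carries no energies, and a sceptic stops here to list what remains open. Where on the path does the transition state lie? How high does it stand? What separates the two ends of the path in energy? How many stages does the path have?

Two conventions have to be fixed ahead of any figure. The level is B3LYP-D3(BJ)/def2-SVP in the gas phase and the energies are given in electronic energy, unless something else is named; a barrier is counted from the complex of the two partners. The bond orders are of Wiberg's kind, in the IAO basis and the charges are IAO charges.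

The things to look at are the two gaps that must close, between C3 and C2 and between S7 and C5. In the calculation, at 3% of the stretch of the path in which the bonds change the electronic energy at B3LYP-D3(BJ)/def2-SVP in the gas phase is 3.3 kcal/mol above the complex of the two partners, with C3-C2 at 2.79 Å (bond order 0.04), S7-C5 at 2.88 Å (0.11).

Next comes the top of the climb, and its place has to be established prior to its height. On the computed path, the transition state lies at 44% of the stretch of the path in which the bonds change.

How high is that saddle point? The calculation gives a barrier of 9.0 kcal/mol in electronic energy above the complex of the two partners at B3LYP-D3(BJ)/def2-SVP in the gas phase. Beside it stands a barrier of 10.8 kcal/mol in electronic energy above the complex of the two partners at ωB97M-V/def2-TZVP//B3LYP-D3(BJ)/def2-SVP in the gas phase.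

How does the saddle point rank by the state of its bonds? Judged by how far the bond changes have come, the transition state is early.

What do the same two gaps measure beyond the saddle point? The computed path has it that at 50% of the stretch of the path in which the bonds change the electronic energy at B3LYP-D3(BJ)/def2-SVP in the gas phase is 8.7 kcal/mol above the complex of the two partners, with C3-C2 at 2.26 Å (bond order 0.33), S7-C5 at 2.46 Å (0.44). The point at 50% of that stretch is not the path's end: its energy stands 39.8 kcal/mol above the minimum at the product end of the path. The step as a whole carries a -31.1 kcal/mol reaction energy in electronic energy between the minima at the two ends of the path at B3LYP-D3(BJ)/def2-SVP in the gas phase.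

Where on the stretch does each new bond reach the midpoint of its change? C3-C2 is half changed at 61% of the stretch of the path in which the bonds change. S7-C5 is half changed at 54% of that stretch.

And how many stages does the path have? The path has a single stage. For steps of this kind the more reliable ωB97M-V/def2-TZVP puts the reaction energy about 10 kcal/mol lower than B3LYP-D3(BJ)/def2-SVP does, which would make it about -41 kcal/mol for this step.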